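Which bonds have to be made and broken in `[CH:2]#[N+:1][NH-:5].C[C:9](c1ncco1)=[O:4]>>C[C@:9]1(c2ncco2)[NH:5][N:1]=[CH:2][O:4]1`, what stands at the reacting atoms, and what does the barrier of this step say for a next step of its class?

As drawn, from left to right, this step is a 1,3-dipolar cycloaddition of a nitrile imine to a carbonyl group.

Two bonds have to be made, C2-O4 and N5-C9, and no bond has to be broken outright. Two bonds drawn as multiple bonds change their order: C2-N1 drops from a triple to a double bond, and O4-C9 drops to a single bond.

The nitrile imine `[CH:2]#[N+:1][NH-:5]` is a chain of three atoms. C2 is joined to N1 by the triple bond, and N1 is joined to N5 by a single bond. N1 carries the formal positive charge and N5 the formal negative charge. C2 and N5 each bear one hydrogen, and neither end carries any other substituent.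

The ketone `C[C:9](c1ncco1)=[O:4]` has its carbonyl carbon at C9 and its oxygen at O4. Beyond O4, C9 bears a methyl group and an oxazole ring, attached through the ring carbon that stands between the ring nitrogen and the ring oxygen. No bond of the methyl group or of the oxazole ring changes.

The carbon end of the chain, C2, meets the carbonyl oxygen O4, and the nitrogen end, N5, meets the carbonyl carbon C9. At the saddle point the reacting atoms C2, N1, N5, C9 and O4 form a ring of five atoms.

The product `C[C@:9]1(c2ncco2)[NH:5][N:1]=[CH:2][O:4]1` holds a new five-membered ring and no formal charges. C2 now bears O4, and N5 now bears C9. C9 is a stereocentre with four different groups: the methyl group, the oxazole ring, O4 and N5.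

On geometries from B3LYP-D3(BJ)/def2-SVP throughout: electronic energies in the gas phase, with barriers from the separated molecules.

This step's barrier reads 9.9 kcal/mol at M06-2X/def2-TZVP and 7.8 kcal/mol at ωB97M-V/def2-TZVP, a move by -2.1 kcal/mol.

The class's own record, 35 steps computed alike: a median move of -2.0 kcal/mol, eight of ten from -3.3 kcal/mol to -1.5 kcal/mol: this step lies inside that span.

Add the class's median to a barrier at M06-2X/def2-TZVP: in eight of ten or more of these steps the sum lay within 1.3 kcal/mol of the barrier at ωB97M-V/def2-TZVP; on a next step of the class allow for as much.

This step's own sum, 7.9 kcal/mol, misses its barrier at ωB97M-V/def2-TZVP by 0.1 kcal/mol: within the allowance; without the median added the miss is 2.1 kcal/mol; this step is itself among the 35 steps counted.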